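The bonds that have to change in `C[C@@:9]1(c2cccc([N+](=O)[O-])c2)[CH:6]=[CH:8][CH2:2]1>>C/[C:9](c1cccc([N+](=O)[O-])c1)=[CH:6]/[CH:8]=[CH2:2]` are these: C9-C2 breaks, C9-C6 rises to a double bond, C8-C2 rises to a double bond, and C6-C8 drops to a single bond. The step drawn here, read from left to right, is an electrocyclic ring opening of a cyclobutene.

The reactant, `C[C@@:9]1(c2cccc([N+](=O)[O-])c2)[CH:6]=[CH:8][CH2:2]1`, contains a four-membered carbocycle. Its ring atoms run C9, C6, C8, C2 and back to C9. C6 and C8 are the two alkene carbons of the ring, and each bears one hydrogen. C2 is a methylene carbon, bonded to C8 and to C9. C9 is a quaternary carbon: its four bonds go to C6, to C2, to a methyl group and to a benzene ring. That benzene ring carries a nitro group meta to the ring carbon attached to C9, and it has no other substituent. C9 is a stereocentre, drawn with a defined configuration.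

The substitution at the reacting atoms is therefore confined to one end of the breaking bond. Of the two atoms joined by C9-C2, C9 holds both the methyl group and the meta-nitrophenyl group, whereas C2 bears two hydrogens. C6, the neighbour of C9 on the other side of the ring, bears a single hydrogen, as does C8, the neighbour of C2.

The product, `[CH2:2]=[CH:8]/[CH:6]=[C:9](/C)c1cccc([N+](=O)[O-])c1`, is an open-chain diene with the same atoms as the reactant, so the two are isomers. Its chain of reacting atoms runs C9, C6, C8, C2, and the link between C9 and C2 no longer exists. C2 has become a terminal methylene carbon of the diene. C9 has become an alkene carbon at the other terminus, and it still carries the methyl group and the meta-nitrophenyl group. The stereocentre of the reactant is gone, and in its place the product is drawn with a defined geometry at the C9-C6 double bond, with C8 trans to the methyl group. The single bond C6-C8 joins the two double bonds of the diene. As drawn, the methyl group, the benzene ring and the nitro group keep all their bonds, and every change of connectivity lies among the four carbons of the original ring.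

At B3LYP-D3(BJ)/def2-SVP in the gas phase: electronic energies, counted from the minimum at the reactant end of the path; a bond's progress is the share made of its change in Wiberg bond order between the path's two ends. 32.7 kcal/mol is the barrier, -11.1 kcal/mol the reaction energy. At the saddle point C9-C2 measures 2.19 Å (bond order 0.54). The breaking bond has come 47% of its way at the saddle point; the 210 steps of its class computed alike show a median of 45%, eight of ten between 41% and 49%: this step lies inside that span. Halved at the median of their reaction energies, -9.5 kcal/mol, these steps show a median of 46% at the saddle points of the more downhill half and of 43% in the other half: in this class the two halves do not part clearly; this step is of the more downhill half. Taken class by class, 87 classes computed alike: the classes' saddle points lie at a median of 27% in the third with the most downhill median reaction energies (-107.9 kcal/mol to -31.5 kcal/mol), 39% in the middle third, 51% in the third at the uphill end (-9.5 kcal/mol to +39.7 kcal/mol); this step's class, at -9.5 kcal/mol, belongs to the last third; for related steps textbooks know this direction, the more downhill the earlier the saddle point, as the Hammond postulate.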